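The methoxymethyl member: `COC[C:5](=[O:3])[N:7](C)[SiH:1](C)C>>COC/[C:5]([O:3][SiH:1](C)C)=[N:7]\C`. The difluoromethyl member: `C[N:7]([C:5](C(F)F)=[O:3])[SiH:1](C)C>>C/[N:7]=[C:5](\C(F)F)[O:3][SiH:1](C)C`.

Read from left to right, both reactions drawn here are of one class: each is a 1,3-shift of a silyl group from nitrogen to oxygen.

The single change between the two structures: the group on C5 is methoxymethyl in the methoxymethyl member and difluoromethyl in the difluoromethyl member. Everything else in the drawings is shared. Each reactant is an amide. C5 is the carbonyl carbon, double-bonded to O3 and single-bonded to N7. N7 also carries a methyl group and a dimethylsilyl group, and Si1 is the silicon of that group, with its two methyls and its hydrogen. Bonds, the same for both members: Si1-O3 forms and Si1-N7 breaks. C5-O3 drops to a single bond and N7-C5 rises to a double bond. Where the changed group sits: directly on C5, the atom between O3 and N7. C5 has the same three neighbours on both sides of the arrow, and the group stands next to the two atoms that exchange the silicon. In the methoxymethyl member, a methylene carbon on C5 bears the methoxy oxygen. In the difluoromethyl member, the carbon on C5 bears two fluorines and a hydrogen. Products: each is a silyl imidate, with the dimethylsilyl group on O3 and the methyl group on N7.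

All barriers here are electronic energies in the gas phase; both levels use one set of geometries, optimised at B3LYP-D3(BJ)/def2-SVP; a gap is called only where it is larger than 1.0 kcal/mol; both members' barriers are counted from the reactant at its lowest located minimum. At M06-2X/def2-TZVP one finds a barrier of 17.5 kcal/mol for the methoxymethyl member and of 18.6 kcal/mol for the difluoromethyl member, a gap of 1.1 kcal/mol with the methoxymethyl member as the lower. The methoxymethyl member's barrier stands at 15.7 kcal/mol and the difluoromethyl member's at 16.4 kcal/mol at ωB97M-V/def2-TZVP, a gap of 0.7 kcal/mol: too close to call. Set against M06-2X/def2-TZVP, ωB97M-V/def2-TZVP moves the methoxymethyl member's barrier by -1.8 kcal/mol and the difluoromethyl member's by -2.2 kcal/mol: the gap (the difluoromethyl member's barrier less the methoxymethyl member's) goes from +1.1 kcal/mol to +0.7 kcal/mol and so moves by 0.4 kcal/mol. Among 244 counted pairs that 171 reactions of the class form, the same change of level moves a barrier by 1.3 kcal/mol in the median and a pair's gap by 0.3 kcal/mol, sizes without sign; eight of ten gaps move by 0.7 kcal/mol or less; the order that is called at M06-2X/def2-TZVP, in 154 pairs, stands at ωB97M-V/def2-TZVP in 135, is turned round in none and is too close to call in 19; this pair is one of those counted. As for a further pair of this class, the gap at ωB97M-V/def2-TZVP is usually found within 0.7 kcal/mol of the gap at M06-2X/def2-TZVP; a barrier by itself moves by 1.3 kcal/mol in the median, at least twice as far as a gap (0.3 kcal/mol); the 0.7 kcal/mol comes from the spread of the gaps' moves and says nothing of the error of either level. The gap of this pair moves by 0.4 kcal/mol, which lies within the 0.7 kcal/mol that covers eight cases of ten; the methoxymethyl member has the lower barrier at M06-2X/def2-TZVP; at ωB97M-V/def2-TZVP the two are too close to call.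

How often such an estimate holds was counted on some computed cases of the class; for further cases it may hold less often.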